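The reaction as drawn is `O=c1n2c(ccc(c2)Cl)ncc1NC(=O)N[CH2:2]COC.c1ccc2C([N:9]([O:5])C(=O)c2c1)=O>>c12n(c(c(cn2)NC(N[CH:2]COC)=O)=O)cc(Cl)cc1.O=C1c2ccccc2C(=O)[N:9]1[OH:5]`. The left side holds two molecules. In the substrate, C2 carries H2 and is bonded to a urea nitrogen and to a methoxymethyl group. The other urea nitrogen is attached to two fused six-membered rings, which bear a chlorine atom and a ring carbonyl group. In the phthalimide oxyl, O5 carries the unpaired electron and sits on N9, which lies between two carbonyl groups in a five-membered ring fused to a benzene ring. The C2-H2 bond breaks and the H2-O5 bond forms. On the right, C2 carries the unpaired electron and O5 carries the former H2.

The reaction is a hydrogen atom transfer to the phthalimide N-oxyl radical.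

The forecaster saw the drawings, the bonds that change, the method and the questions, and no number. The forecaster reasoned that the urea nitrogen lone pair would give the new carbon radical some stabilisation. It expected a smaller benefit than for a simple amine because the urea carbonyl should share that lone pair. The forecaster judged that the C2-H2 bond should be moderately weakened and somewhat stronger than the H2-O5 bond. The forecaster thought the H2-O5 bond fairly weak, and it pictured the oxyl as a stabilised radical. The forecaster expected polar effects to help the transition state, with an electrophilic oxyl meeting a relatively electron-rich hydrogen donor. The neighbouring ether oxygen should offset this slightly by its inductive pull. The forecaster expected a nearly symmetric transition state. C2-H2 should be stretched well beyond its normal length, and H2-O5 should stay longer than a finished bond of its kind.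

Now the calculation. Gas-phase electronic energy is meant, counted from the complex of both partners. The origin of the coordinates and energies is OrbMol v2 (a neural network potential). The potential approximates ωB97M-V with def2-TZVPD. Electronic energies were corrected by a small network trained on similar steps at the potential's target DFT level.

For the step as drawn the calculation finds a barrier that comes to 21.6 kcal/mol. The blind guess of 13.0 kcal/mol for the barrier proved 8.6 kcal/mol too low. The same step carries a 10.8 kcal/mol reaction energy from start to end of the path, the products staying together as one complex. A single arrangement and conformer of the partners was followed, and a lower one is not ruled out.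

Turning to the oxyl fragment, the optimised structures show N9-O5 at 1.25 Å at the path's reactant end, N9-O5 at 1.32 Å in the transition state and N9-O5 at 1.36 Å at the end of the path. At the carbon, the bond that breaks has C2-H2 measuring 1.09 Å in the path's first minimum and C2-H2 at 1.29 Å at the saddle point. The guess of 1.31 Å for C2-H2 proved 0.02 Å too long. On the oxygen side, the computed structures have an H2-O5 distance of 0.98 Å in the path's last minimum and H2-O5 at 1.26 Å at the transition state. The guess of 1.20 Å for H2-O5 proved 0.06 Å too short. Zero-point energy is left out of the electronic energies, while a hydrogen moves in this step.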